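I start with what is drawn. The reactant is `O=CC[C@H]1CN1`, with labels `N1[CH2:1][C@@H:3]1[CH2:6][CH:9]=[O:4]`. It has a three-membered ring of one nitrogen and two carbons, C1 and C3. C1 carries the hydrogen H1. C3 carries the side chain: the methylene carbon C6, then the aldehyde carbon C9 with its oxygen O4. I count the reacting atoms round: H1, C1, C3, C6, C9, O4. Six atoms, and they form the ring of the transition state.

Now the bonds. O4-H1 forms. C1-H1 breaks. C6-C3 breaks. C3-C1 rises to a double bond inside the small ring. C9-C6 rises to a double bond in the chain. O4-C9 drops to a single bond. Two products come out: `C1=CN1` and `C=CO`.

What would one expect from the structures alone? The forecaster reasoned that the unsaturated three-membered nitrogen ring should be a costly product. It reasoned that the transition state would have to carry much of that cost. It also held that breaking a bond to hydrogen and a carbon-carbon bond at once should be expensive in any chain, so it expected a barrier beyond the usual range for this kind of fragmentation. Since the products should lie high, the forecaster expected a late transition state. It expected the hydrogen to set off first, with C1-H1 changing before O4-H1, because the ring should delay making its double bond. It expected one transition state and no intermediate, so the path should run in one stage.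

Now I walk the path. I need conventions first. On energies: unless something else is named, an energy here is an electronic energy at B3LYP-D3(BJ)/def2-SVP in the gas phase, and a barrier is counted from the minimum at the reactant end of the path. On the bonds: bond orders are Wiberg bond orders in the IAO basis and charges are IAO charges.

I look at a point on the reactant side of the path. Where does H1 stand between C1 and O4, and how long is the bond to the side chain? The calculation gives this answer: 27% into the stretch of the path in which the bonds change, the electronic energy at B3LYP-D3(BJ)/def2-SVP in the gas phase stands at 37.5 kcal/mol above the minimum at the reactant end of the path; O4-H1 is 1.83 Å long (bond order 0.04), C1-H1 is 1.09 Å long (0.89), C6-C3 is 2.02 Å long (0.78).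

Next I go to the top of the path. I keep my eye on the same three bonds. Whose hydrogen is H1 there, and what is left between C6 and C3? At the summit, 84% into that stretch the energy stands at 82.9 kcal/mol; O4-H1 is 1.05 Å long (bond order 0.65), C1-H1 is 1.65 Å long (0.21), C6-C3 is 2.42 Å long (0.22).

Where on the path is that summit? By the calculation, the transition state lies at 84% of the stretch of the path in which the bonds change. On the position: the blind forecast that the transition state would be late holds: judged by how far the bond changes have come, the transition state is late.

How do the two breaking bonds compare at that point? The calculation finds that C1-H1 and C6-C3 are about equally far along at the transition state.

Does the path pause anywhere? On its shape: the blind forecast that the path would run in one stage holds: along the path the bonds change in one stage.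

Then the sequence of the two bonds to H1. The calculation finds that C1-H1 reaches half of its change at 70% of the stretch of the path in which the bonds change, and that O4-H1 reaches half of its change at 68% of that stretch. On the sequence: the blind forecast that C1-H1 would change before O4-H1 along the path stays open: the calculation does not settle it.

Now the height. The calculation gives a barrier of 82.9 kcal/mol in electronic energy above the minimum at the reactant end of the path at B3LYP-D3(BJ)/def2-SVP in the gas phase. Energies on the same geometries give a barrier of 87.0 kcal/mol in electronic energy above the minimum at the reactant end of the path at ωB97M-V/def2-TZVP//B3LYP-D3(BJ)/def2-SVP in the gas phase. On the height: the blind forecast of 55.0 kcal/mol for the barrier in electronic energy above the minimum at the reactant end of the path at B3LYP-D3(BJ)/def2-SVP in the gas phase came out 27.9 kcal/mol too low.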